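`C[C:7]([C-:5](C#N)[N+:4](c1ccc([N+](=O)[O-])cc1)=[CH2:8])=[O:3]`

The bond to be made is C8-O3, in the reaction `C[C:7]([C-:5](C#N)[N+:4](c1ccc([N+](=O)[O-])cc1)=[CH2:8])=[O:3]>>C[C:7]1=[C:5](C#N)[N:4](c2ccc([N+](=O)[O-])cc2)[CH2:8][O:3]1`, and no bond is to be broken. The step drawn here, read from left to right, is a ring closure of an acyl azomethine ylide to a 4-oxazoline. In the reactant, N4 carries a formal positive charge and is double-bonded to C8, a methylene carbon with two hydrogens. Its neighbour C5 carries a formal negative charge and bears a cyano group. C5 is also bonded to C7, the carbonyl carbon of an acetyl group, which holds O3 as its doubly bonded oxygen and a methyl group as its remaining substituent. N4 has as its remaining substituent a phenyl ring with a nitro group para to N4. The atoms O3, C7, C5, N4 and C8 make up an open chain of five, with O3 and C8 at its two ends. The new C8-O3 bond joins those ends and closes a five-membered ring. In the same step C7-O3 drops to a single bond, C5-C7 rises to a double bond, and N4-C8 drops to a single bond. Both formal charges of the chain are gone in the product: N4 is a neutral ring nitrogen with three single bonds, and the methylene carbon C8 now links it to the ring oxygen O3. Geometries from B3LYP-D3(BJ)/def2-SVP; on them electronic energies in the gas phase, barriers from the reactant at its lowest located minimum. -1.9 kcal/mol: by so much this step's barrier moves from M06-2X/def2-TZVP, 6.1 kcal/mol, to ωB97M-V/def2-TZVP, 4.2 kcal/mol. In its class 55 steps are computed alike, median move -2.7 kcal/mol; eight of ten are found in the span from -2.9 kcal/mol to -2.1 kcal/mol: this step lies over the upper end of that span. The barrier at ωB97M-V/def2-TZVP of a next step computed alike is estimated by its barrier at M06-2X/def2-TZVP with the class's median added, give or take 0.6 kcal/mol: eight of ten or more of the counted steps lay inside. By themselves this step's two barriers differ by 1.9 kcal/mol; the sum with the median is 3.4 kcal/mol, 0.8 kcal/mol the distance left: outside the allowance. This step is not among the 55 steps counted.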